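Study notes, boryl shift around a substituted ring. As drawn, for the 3-pyridyl member: `CO[B:2](OC)[C@@H:9]1[CH:6]=[CH:1][CH:3]=[C:7]1c1cccnc1>>CO[B:2](OC)[C@H:6]1[CH:9]=[C:7](c2cccnc2)[CH:3]=[CH:1]1`. The dimethoxyboryl group sits on C9 through its boron, B2. C9 has two ring neighbours: C6, which carries a hydrogen, and C7, which carries the pyridyl ring. So B2-C9 breaks and B2-C6 forms, and the boron ends up on the adjacent ring carbon. Along the way C9-C7 rises to a double bond, C1-C3 rises to a double bond, and C6-C1 and C3-C7 each drop to a single bond.

The partner is the 4-pyridyl member, `CO[B:2](OC)[C@H:9]1[CH:6]=[CH:1][CH:3]=[C:7]1c1ccncc1`. The one thing varied is the group on C7, where the nitrogen stands in the pyridyl ring. That group sits next to C9, the carbon that gives up boron, and the nitrogen lies further off.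

The forecaster pictured the boron bridging C9 and C6 at the transition state, with negative charge spread over the ring carbons. The forecaster reasoned that C7 would have almost no orbital amplitude in that fragment. It reasoned that the aryl group should then act mostly through induction. It thought the 4-pyridyl ring would withdraw somewhat more strongly, because its nitrogen would be in direct conjugation with the attachment point. That extra withdrawal should only slightly stabilise the ring at the transition state. The forecaster concluded that the two barriers would be about the same, with the 4-pyridyl member expected to be marginally lower.

Unless something else is named, an energy here is an electronic energy at ωB97M-V/def2-TZVP on geometries from B3LYP-D3(BJ)/def2-SVP in the gas phase, and a barrier is counted from the reactant at its lowest located minimum. Concerning the two barriers, the blind forecast that the two barriers would come out about the same does not hold: the barrier in electronic energy above the reactant at its lowest located minimum at ωB97M-V/def2-TZVP//B3LYP-D3(BJ)/def2-SVP in the gas phase for the 4-pyridyl member, 14.4 kcal/mol, is lower than that for the 3-pyridyl member, 16.1 kcal/mol. The blind forecast of 0.3 kcal/mol for the gap between the two barriers in electronic energy above the reactant at its lowest located minimum at ωB97M-V/def2-TZVP//B3LYP-D3(BJ)/def2-SVP in the gas phase came out 1.4 kcal/mol too small. Stated from one member to the other, the barrier in electronic energy above the reactant at its lowest located minimum at ωB97M-V/def2-TZVP//B3LYP-D3(BJ)/def2-SVP in the gas phase of the 3-pyridyl member lies 1.7 kcal/mol above that of the 4-pyridyl member.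

Now each transition state. The varied group stands next to C9, so the bonds to ask about are B2-C9 and B2-C6. In the optimised structures, B2-C6 at the transition state of the 3-pyridyl member, 1.80 Å, and B2-C9, 1.81 Å, are about the same. For the partner, B2-C6 at the transition state of the 4-pyridyl member, 1.80 Å, and B2-C9, 1.83 Å, are about the same. By bond order is meant the Wiberg bond order in the IAO basis, at B3LYP-D3(BJ)/def2-SVP. Setting the two members side by side, the two members are about the same in the B2-C6 distance, the B2-C9 distance, the share of its change in bond order that B2-C6 has made and the share of its change in bond order that B2-C9 has made, all at the transition state. On its place along the path, the transition state is central in both members.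

Where the step ends: the reaction energy in electronic energy between the separate, relaxed molecules of the two sides at ωB97M-V/def2-TZVP//B3LYP-D3(BJ)/def2-SVP in the gas phase for the 4-pyridyl member, 2.4 kcal/mol, and that for the 3-pyridyl member, 2.1 kcal/mol, are about the same. One last check on the barriers: the barrier in electronic energy above the reactant at its lowest located minimum at B3LYP-D3(BJ)/def2-SVP in the gas phase for the 4-pyridyl member, 14.8 kcal/mol, is lower than that for the 3-pyridyl member, 17.2 kcal/mol.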